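`CC(C)C/[C:2](=[CH:4]/[N-:10][N+:3]#[C:5]C)[CH3:1]`

Three groups sit on C2: an isobutyl chain, the methyl group C1 and a double bond to C4. C4 has one hydrogen and is bonded to N10, which carries a formal negative charge. N10 is bonded to N3, which carries a formal positive charge, and N3 is joined by a triple bond to C5, a carbon with a methyl group of its own. The reaction as drawn is `CC(C)C/[C:2](=[CH:4]/[N-:10][N+:3]#[C:5]C)[CH3:1]>>CC(C)C[C:2](/[CH:4]=[N:10]\[N:3]=[CH:5]\C)=[CH2:1]`. Comparing the two sides, H1 moves from C1 to C5: H1-C1 breaks and H1-C5 forms. Counted along the chain, C1, C2, C4, N10, N3 and C5 make six atoms. C1-C2 rises to a double bond, C2-C4 drops to a single bond and C4-N10 rises to a double bond. N3-C5, drawn triple on the left, stands double on the right, and the product as drawn carries no formal charges. The step drawn here, read from left to right, is a [1,6] shift of hydrogen from a methyl group, cis to the dipole on the far carbon of the vinyl group, to the nitrile carbon of an N-vinyl nitrile imine, giving an azine. This shift is one of two rival steps of this nitrile imine, and this calculation does not show it to beat the other, ring closure to a 4H-pyrazole.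

The saddle point and the minima on both sides were optimised at B3LYP-D3(BJ)/def2-SVP, and each other level enters as a single point on those geometries. How high is the barrier at the level of the geometries? What reaction energy belongs to the step? How far do these numbers differ from level to level? The setting, unless another is named: electronic energy, B3LYP-D3(BJ)/def2-SVP, the gas phase, with a barrier measured from the reactant at its lowest located minimum. The step has a barrier of 24.9 kcal/mol at B3LYP-D3(BJ)/def2-SVP in the gas phase, in electronic energy, above the reactant at its lowest located minimum. Its two ends are separated by a -19.2 kcal/mol reaction energy at B3LYP-D3(BJ)/def2-SVP in the gas phase, in electronic energy, between the reactant and the product, each at its lowest located minimum.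

The names of the levels suggest an order: one functional across its basis sets, then the two others. A change of basis set alone yields a barrier of 23.8 kcal/mol at B3LYP-D3(BJ)/6-31G(d)//B3LYP-D3(BJ)/def2-SVP in the gas phase, in electronic energy, above the reactant at its lowest located minimum. For the two minima, the calculation has a -22.0 kcal/mol reaction energy at B3LYP-D3(BJ)/6-31G(d)//B3LYP-D3(BJ)/def2-SVP in the gas phase, in electronic energy, between the reactant and the product, each at its lowest located minimum. From B3LYP-D3(BJ)/def2-SVP to B3LYP-D3(BJ)/6-31G(d)//B3LYP-D3(BJ)/def2-SVP the barrier, counted from the reactant at its lowest located minimum, falls by 1.1 kcal/mol; both barriers are in electronic energy in the gas phase. The next basis set brings a barrier of 25.6 kcal/mol at B3LYP-D3(BJ)/def2-TZVP//B3LYP-D3(BJ)/def2-SVP in the gas phase, in electronic energy, above the reactant at its lowest located minimum. Beside it stands a -20.4 kcal/mol reaction energy at B3LYP-D3(BJ)/def2-TZVP//B3LYP-D3(BJ)/def2-SVP in the gas phase, in electronic energy, between the reactant and the product, each at its lowest located minimum. From B3LYP-D3(BJ)/def2-SVP to B3LYP-D3(BJ)/def2-TZVP//B3LYP-D3(BJ)/def2-SVP the barrier, counted from the reactant at its lowest located minimum, moves by 0.7 kcal/mol: the two values count as about the same; both barriers are in electronic energy in the gas phase.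

A different functional, on the original basis set, provides a barrier of 24.1 kcal/mol at PBE0-D3(BJ)/def2-SVP//B3LYP-D3(BJ)/def2-SVP in the gas phase, in electronic energy, above the reactant at its lowest located minimum. The step's two ends now show a -17.8 kcal/mol reaction energy at PBE0-D3(BJ)/def2-SVP//B3LYP-D3(BJ)/def2-SVP in the gas phase, in electronic energy, between the reactant and the product, each at its lowest located minimum. From B3LYP-D3(BJ)/def2-SVP to PBE0-D3(BJ)/def2-SVP//B3LYP-D3(BJ)/def2-SVP the barrier, counted from the reactant at its lowest located minimum, moves by 0.8 kcal/mol: the two values count as about the same; both barriers are in electronic energy in the gas phase. The remaining functional comes with two basis sets. The first of them returns a barrier of 27.2 kcal/mol at M06-2X/6-311+G(d,p)//B3LYP-D3(BJ)/def2-SVP in the gas phase, in electronic energy, above the reactant at its lowest located minimum. The two minima then stand at a -23.3 kcal/mol reaction energy at M06-2X/6-311+G(d,p)//B3LYP-D3(BJ)/def2-SVP in the gas phase, in electronic energy, between the reactant and the product, each at its lowest located minimum. From B3LYP-D3(BJ)/def2-SVP to M06-2X/6-311+G(d,p)//B3LYP-D3(BJ)/def2-SVP the barrier, counted from the reactant at its lowest located minimum, rises by 2.3 kcal/mol; both barriers are in electronic energy in the gas phase. The second of them returns a barrier of 28.4 kcal/mol at M06-2X/def2-TZVP//B3LYP-D3(BJ)/def2-SVP in the gas phase, in electronic energy, above the reactant at its lowest located minimum. With it goes a -21.6 kcal/mol reaction energy at M06-2X/def2-TZVP//B3LYP-D3(BJ)/def2-SVP in the gas phase, in electronic energy, between the reactant and the product, each at its lowest located minimum. From B3LYP-D3(BJ)/def2-SVP to M06-2X/def2-TZVP//B3LYP-D3(BJ)/def2-SVP the barrier, counted from the reactant at its lowest located minimum, rises by 3.5 kcal/mol; both barriers are in electronic energy in the gas phase.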